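`C[C@H]1[N:6]([CH2:7][CH2:9]C)[CH2:4]1`

Take C9-H4, C9-C7 and C4-H4, the three bonds that this step has to make or break, and read them off the reaction as drawn: `C[C@H]1[N:6]([CH2:7][CH2:9]C)[CH2:4]1>>C[C@H]1[N+:6]([CH2-:7])=[CH:4]1.C[CH3:9]`. In this step, as in every member of its class, a carbon-hydrogen bond forms, a carbon-carbon bond breaks, a carbon-hydrogen bond breaks and a carbon-nitrogen single bond becomes a double bond; the members are steps that start from one molecule, all from two public data sets and recomputed here. Of a structure only the changing bonds, and which of them have an atom in common, decide on membership; 10 non-hydrogen atoms is the largest member's size.

What is the reactant? You are looking at `C[CH2:9][CH2:7][N:6]1[CH2:4][C@H]1C`, an aziridine: a three-membered ring of N6, C4 and a carbon bearing a methyl group. N6 is neutral and has three carbon neighbours, two in the ring and C7 outside it. From C7 a propyl chain runs on through C9 to a terminal methyl group. C4 is a ring methylene carbon, and H4 is one of its two hydrogens. C7 and C9 are methylene carbons, each with two hydrogens. Where does H4 end up? C4-H4 breaks, and C9-H4 forms in the same step. C9-C7 breaks as well, and the propyl chain comes apart between its two methylene carbons. C9 now bears the former H4, its own two hydrogens and the terminal methyl group: that is ethane, `C[CH3:9]`. And what is the other product? You get `[CH2-:7][N+:6]1=[CH:4][C@H]1C`. In it N6-C4 rises to a double bond within the three-membered ring, and C4 bears one hydrogen. N6 carries a formal positive charge. C7 is a methylene end on N6 with a formal negative charge. What do the reacting atoms make at the saddle point? H4, C4, N6, C7 and C9 form a ring of five atoms there.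

B3LYP-D3(BJ)/def2-SVP for energies, geometries and harmonic frequencies alike, an ideal gas at 298.15 K and 1 atm; in this class one molecule passes through the saddle point, and barriers count from the minimum at the reactant end of the path. A free energy of activation holds more than the electronic barrier: the changes in zero-point energy and thermal enthalpy, and the entropy change times minus the temperature. In electronic energy the barrier is 87.5 kcal/mol, in free energy 80.1 kcal/mol: this step's correction comes to -7.4 kcal/mol. Taken alone the entropy term amounts to -1.5 kcal/mol; with one molecule, translation is kept and rotation nearly so, and what changes is vibration. The class is counted over 69 steps: their median correction is -6.3 kcal/mol, and four in five of them fall between -7.3 kcal/mol and -4.1 kcal/mol; the step told here lies under that range. A margin of 2.2 kcal/mol around the electronic barrier less 6.3 kcal/mol took in at least four in five of these steps: keep it for a further step. 87.5 kcal/mol less 6.3 kcal/mol leaves 81.2 kcal/mol; computed: 80.1 kcal/mol; the gap, 1.1 kcal/mol, lies inside the margin; the margin is the longer of that range's two sides from the median, so a step beyond the end nearer the median can still lie inside it. With the geometries unchanged, a better level, ωB97M-V/def2-TZVP, gives this step an electronic barrier of 96.9 kcal/mol.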